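Start with what you can read off the drawing: `C[N@@H+:4](Cc1ccccc1)[BH3-:9].O=[C:2]=[O:7]>>C[N:4](Cc1ccccc1)[BH2:9].O=[CH:2][OH:7]`. N4 carries a methyl group, a benzyl group, H4 and B9. B9 carries H9 and two further hydrogens. The partner is carbon dioxide, with C2 bonded to O7 and to a second oxygen.

The step drawn here, read from left to right, is a transfer of two hydrogens from an amine borane to carbon dioxide.

Which bonds must change? The bonds H4-N4 and B9-H9 break, H4-O7 and H9-C2 form, and C2-O7 drops to a single bond.

What would you expect from these structures alone? The forecaster reasoned that H9 would be hydridic and would move to the electrophilic C2. It reasoned that H4 would be protic and would move to O7 as that oxygen took up negative charge. The forecaster pictured both hydrogens in flight in one cyclic transition state. Carbon dioxide would have to bend and a strong boron-hydrogen bond would have to give way, so the forecaster expected these two costs to set the barrier. For the overall energy, the forecaster reasoned that the amine borane would lose its hydrogens mildly downhill. It expected carbon dioxide to take them up about thermoneutrally or slightly uphill. The forecaster concluded that the two changes together should be mildly exothermic.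

Now you need one convention: unless the sentence names something else, read every energy as electronic energy at ωB97M-V/def2-TZVP on geometries from B3LYP-D3(BJ)/def2-SVP in the gas phase and every barrier as measured from the separated molecules.

So how high is the saddle point? The calculation gives a 23.9 kcal/mol barrier at ωB97M-V/def2-TZVP//B3LYP-D3(BJ)/def2-SVP in the gas phase, in electronic energy, above the separated molecules. The blind forecast of 27.0 kcal/mol for the barrier in electronic energy above the separated molecules at ωB97M-V/def2-TZVP//B3LYP-D3(BJ)/def2-SVP in the gas phase was 3.1 kcal/mol too high.

That is one number among several for the same saddle point, so walk through the kinds of energy with me. The next rung of the ladder is a 22.1 kcal/mol barrier at ωB97M-V/def2-TZVP//B3LYP-D3(BJ)/def2-SVP in the gas phase, in electronic energy with zero-point energy, above the separated molecules.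

What is the enthalpy of activation? It is the heat taken up at constant pressure in passing from the starting point to the transition state. For this step you find a 21.5 kcal/mol barrier at ωB97M-V/def2-TZVP//B3LYP-D3(BJ)/def2-SVP in the gas phase, in enthalpy, above the separated molecules.

Free energy enters with a 32.2 kcal/mol barrier at ωB97M-V/def2-TZVP//B3LYP-D3(BJ)/def2-SVP in the gas phase, in free energy (harmonic, 1 atm), above the separated molecules. Now the low modes: here you have a 32.7 kcal/mol barrier at ωB97M-V/def2-TZVP//B3LYP-D3(BJ)/def2-SVP in the gas phase, in free energy (low modes after Grimme, 1 atm), above the separated molecules. And the standard state? Change it and you arrive at a 30.3 kcal/mol barrier at ωB97M-V/def2-TZVP//B3LYP-D3(BJ)/def2-SVP in the gas phase, in free energy (harmonic, 1 M), above the separated molecules. The same change on the low-mode figure leaves a 30.8 kcal/mol barrier at ωB97M-V/def2-TZVP//B3LYP-D3(BJ)/def2-SVP in the gas phase, in free energy (low modes after Grimme, 1 M), above the separated molecules.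

From where do you count? So far every figure started from the separated molecules. The other zero is the complex that the two partners form, and there you find a 29.4 kcal/mol barrier at ωB97M-V/def2-TZVP//B3LYP-D3(BJ)/def2-SVP in the gas phase, in electronic energy, above the complex of the two partners. From that same zero, free energy shows a 28.8 kcal/mol barrier at ωB97M-V/def2-TZVP//B3LYP-D3(BJ)/def2-SVP in the gas phase, in free energy (harmonic, 1 M), above the complex of the two partners.

Where does the step lead? The path comes with a 3.4 kcal/mol reaction energy at ωB97M-V/def2-TZVP//B3LYP-D3(BJ)/def2-SVP in the gas phase, in electronic energy, between the minima at the two ends of the path. The molecules on their own show a 1.4 kcal/mol reaction energy at ωB97M-V/def2-TZVP//B3LYP-D3(BJ)/def2-SVP in the gas phase, in electronic energy, between the separate, relaxed molecules of the two sides. The blind forecast of -6.0 kcal/mol for the reaction energy in electronic energy between the separate, relaxed molecules of the two sides at ωB97M-V/def2-TZVP//B3LYP-D3(BJ)/def2-SVP in the gas phase was 7.4 kcal/mol too low.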